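A forecaster working blind could see the drawn structures and the two bonds that change, but no energy, no length and no other number from any calculation. The reaction as drawn is `C1=CC=C[C@H]2N=C(C=N[C@@H]12)C[N:8]1CCN(c2c3c(ccc2)cn[nH]3)CC1.O=C([CH2:3][Cl:4])NC>>N1(CC[N+:8](CC2C=N[C@H]3C=CC=C[C@H]3N=2)([CH2:3]C(=O)NC)CC1)c1c2c(cn[nH]2)ccc1.[Cl-:4]`. The drawing shows an SN2 attack on an alkyl halide by a tertiary amine. The substrate holds N8, a ring nitrogen bonded to three carbons, one of them a methylene carbon linking it to the imine-bearing ring system. The chloroacetamide holds C3, which is bonded to Cl4 and to the carbonyl carbon of the amide. N8-C3 forms and C3-Cl4 breaks. In the product N8 bears four carbons and a formal positive charge, and Cl4 is a chloride ion.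

The forecaster reasoned that N8 would attack C3 from the back and expel chloride. It argued that the two growing charges would have only their mutual attraction to pay for their separation. The forecaster pictured a late transition state with the carbon-chlorine bond stretched. It expected the new bond to be short of a finished ammonium bond. The forecaster thought that the neighbouring amide carbonyl should activate C3. It reasoned that the amide hydrogen might lean toward the departing chloride, and that both effects should lower the barrier. Against this, the forecaster thought that the three carbons on N8 would make the approach harder. The imine ring in its substituent was thought to reduce the nucleophilicity of N8. The forecaster reasoned that some binding between the two reactants would have to be given up, which should add to the barrier. From all this the forecaster guessed one value for the barrier and one length for each changing bond at the saddle point.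

The origin of both energies and geometries is the neural network potential OrbMol v2. Gas-phase free energy (low modes after Grimme, 298 K, 1 atm) is meant, measured from the complex of the two partners, unless said otherwise. For this step the calculation gives a barrier of 33.5 kcal/mol. The blind guess of 26.0 kcal/mol for the barrier was 7.5 kcal/mol too low. The barrier is that of a single starting conformer.

The geometry of the saddle point comes next. GFN2-xTB yielded both the charges and the Wiberg bond orders. The product has an N8-C3 distance of 1.52 Å at the product end. The optimised saddle point shows N8-C3 with a bond order of 0.40 in the transition state and N8-C3 at 1.99 Å at the saddle. The guess of 2.02 Å for N8-C3 was 0.03 Å too long. Across the two reacting molecules, the substrate has given up charge at the saddle point, and the chloroacetamide has taken up charge at the saddle point. The attack on carbon appears as an angle N8-C3-Cl4 of 167° at the saddle. On the chlorine side, the reactant picture has C3-Cl4 at 1.79 Å at the path's start. The saddle point in turn has C3-Cl4 with a bond order of 0.45 at the saddle and C3-Cl4 at 2.37 Å at the saddle point. The forecast of 2.35 Å for C3-Cl4 ended up 0.02 Å too short. The potential imitates ωB97M-V with def2-TZVPD.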